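`CC(C)C[C@@:5]1(C)[CH:4]=[CH:7][CH2:2][S:9]1(=O)=O>>CC(C)C/[C:5](C)=[CH:4]/[CH:7]=[CH2:2].O=[S:9]=O`

`C[C@:5]1(c2ccncc2)[CH:4]=[CH:7][CH2:2][S:9]1(=O)=O>>C/[C:5](c1ccncc1)=[CH:4]\[CH:7]=[CH2:2].O=[S:9]=O`

As drawn, from left to right, either reaction is a cheletropic loss of sulfur dioxide from a 3-sulfolene to a diene.

The isobutyl member and the 4-pyridyl member share one ring, a five-membered ring of one sulfur atom and four carbon atoms. S9 carries two oxygen atoms, each joined to it by a double bond, and is bonded to the ring carbons C2 and C5. C2 is a methylene carbon bonded to C7, C7 is joined to C4 by a double bond, and C4 is bonded to C5, which closes the ring. C5 carries a methyl group in both molecules. In both reactions C5-S9 and C2-S9 break, and no bond forms between atoms that were previously unbonded. C5-C4 and C7-C2 each rise to a double bond, and C4-C7 drops to a single bond. S9 departs with its two oxygen atoms as sulfur dioxide, and C5, C4, C7 and C2 remain as the open chain of a diene. The one group that changes is the other substituent on C5. In the isobutyl member it is a saturated branched chain, bound through a methylene carbon; in the 4-pyridyl member it is a pyridine ring, bound through the carbon opposite its nitrogen. Either group sits directly on C5, a reacting atom, and stays there in the diene.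

At 1.0 kcal/mol or less a gap counts as too close to call; every barrier below is an electronic energy in the gas phase; each structure is the one optimised at B3LYP-D3(BJ)/def2-SVP, whatever the level of its energy; either member's barrier starts from the reactant at its lowest located minimum. The isobutyl member's barrier stands at 22.5 kcal/mol and the 4-pyridyl member's at 18.1 kcal/mol at B3LYP-D3(BJ)/def2-SVP: the 4-pyridyl member has the lower barrier, by 4.4 kcal/mol. The isobutyl member comes to a barrier of 25.5 kcal/mol at B3LYP-D3(BJ)/def2-TZVP, the 4-pyridyl member to one of 22.2 kcal/mol, a gap of 3.3 kcal/mol with the 4-pyridyl member as the lower. Going from B3LYP-D3(BJ)/def2-SVP to B3LYP-D3(BJ)/def2-TZVP, the barrier of the isobutyl member moves by +3.0 kcal/mol, that of the 4-pyridyl member by +4.1 kcal/mol: the gap (the 4-pyridyl member's barrier less the isobutyl member's) goes from -4.4 kcal/mol to -3.3 kcal/mol and so moves by 1.1 kcal/mol. Taking the counted pairs of the class together, 397 pairs of 293 reactions, 5.1 kcal/mol is the median size of a barrier's move and 0.5 kcal/mol that of a gap's; eight of ten gaps move by 1.2 kcal/mol or less; among the 225 pairs with a called gap at B3LYP-D3(BJ)/def2-SVP the order is the same at B3LYP-D3(BJ)/def2-TZVP for 183, the other way round for none and too close to call for 42; the count takes in this pair too. For a further pair of this class, what the gap is at B3LYP-D3(BJ)/def2-SVP serves as the estimate at B3LYP-D3(BJ)/def2-TZVP, and eight of ten stay within 1.2 kcal/mol of that; a single barrier is another matter: its median move, 5.1 kcal/mol, is at least twice the gap's, 0.5 kcal/mol; how true either level is lies outside these numbers. This pair's own move of the gap, 1.1 kcal/mol, lies within the 1.2 kcal/mol that covers eight cases of ten; the order of the two holds, with the 4-pyridyl member the lower at B3LYP-D3(BJ)/def2-SVP as at B3LYP-D3(BJ)/def2-TZVP.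

How often such an estimate holds was counted on some computed cases of the class; for further cases it may hold less often.

Outside that comparison, on the same geometries, the more reliable ωB97M-V/def2-TZVP gives barriers of 36.0 kcal/mol for the isobutyl member and 32.6 kcal/mol for the 4-pyridyl member.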